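I start with the bonds in `[CH:8]#[N+:4][O-:5].COC(=O)[C:1](C(F)(F)F)=[O:2]>>COC(=O)[C@:1]1(C(F)(F)F)[O:5][N:4]=[CH:8][O:2]1`. C8-O2 forms. O5-C1 forms. O2-C1 drops to a single bond. C8-N4 is drawn triple on the left and double on the right. I read the atoms off as two units: C8, N4 and O5 in a row in one molecule, C1 and O2 as the carbonyl of the other. The two ends of the row close onto the carbonyl in the same step. The new ring holds five atoms: C1, O5, N4, C8 and O2.

Now the one change. The hydrogen on C8 gives way to a chloro group, and the partner becomes `[O-:5][N+:4]#[C:8]Cl`. The other molecule stays `COC(=O)[C:1](=[O:2])C(F)(F)F` in both members, with the ester group and the trifluoromethyl group on C1. C8 gains a bond in this step. The varied group therefore stands directly on a reacting atom.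

I have two questions. What does the swap do to the barrier? And how far has each bond come at each transition state?

The barrier comes first, and I fix my terms for it: energies are given in electronic energy at ωB97M-V/def2-TZVP//B3LYP-D3(BJ)/def2-SVP in the gas phase, unless something else is named, and a barrier is counted from the separated molecules. For the swap on C8, going from the hydrogen member to the chloro member lowers the barrier in electronic energy above the separated molecules at ωB97M-V/def2-TZVP//B3LYP-D3(BJ)/def2-SVP in the gas phase by 5.8 kcal/mol, from 8.9 kcal/mol to 3.1 kcal/mol.

Now I look at each transition state. The bond orders are of Wiberg's kind, in the IAO basis, at B3LYP-D3(BJ)/def2-SVP. The group stands on C8. The bond I take up is C8-O2. How far has it come? Start with hydrogen: C8-O2 stands at 31% of its change in bond order at the transition state of the hydrogen member. Now chloro: C8-O2 stands at 26% of its change in bond order at the transition state of the chloro member.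

Then O5-C1, at the other end of the row. Does it keep pace with C8-O2 in each member? In the hydrogen case, C8-O2 and O5-C1 are about equally far along at the transition state of the hydrogen member. I check the other member the same way: at the transition state of the chloro member, O5-C1 and C8-O2 are about equally far along.

I step back to the pair as a whole. The two members are about the same in the mean share of their change in bond order that the two forming bonds have made, the share of its change in bond order that O5-C1 has made and the synchronicity, all at the transition state. And the place on the path? The transition state is early in both members.

Where does each step end? The products are `COC(=O)[C@@]1(C(F)(F)F)OC=NO1` and `COC(=O)[C@]1(C(F)(F)F)ON=C(Cl)O1`. For these two, the reaction energy in electronic energy between the separate, relaxed molecules of the two sides at ωB97M-V/def2-TZVP//B3LYP-D3(BJ)/def2-SVP in the gas phase for the hydrogen member, -42.1 kcal/mol, is higher than that for the chloro member, -50.1 kcal/mol.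

I take one more look at the barrier, now with the method used for the geometries. There, the barrier in electronic energy above the separated molecules at B3LYP-D3(BJ)/def2-SVP in the gas phase for the chloro member, 0.5 kcal/mol, is lower than that for the hydrogen member, 6.3 kcal/mol.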